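On the page stands `N#CC[C@H:4]([F:9])[CH2:7][SiH3:2]>>N#CC[CH:4]=[CH2:7].[F:9][SiH3:2]`. At first sight the forecaster thought of a fluorine handed from carbon to silicon with nothing ionized along the way. As drawn, from left to right, this step is a four-centre beta-elimination of a 2-substituted ethylsilane.

Before any judgement, what can the drawing itself settle? C4 carries F9 and the cyanomethyl group, C7 stands between C4 and Si2, and Si2 bears three hydrogens besides C7. On the right-hand side F9 is bound to Si2, C4 and C7 are joined by a double bond, and the cyano group is untouched. So Si2-F9 forms, Si2-C7 breaks, C4-F9 breaks, and C7-C4 rises to a double bond. Everything beyond that needs a judgement or a number.

The forecaster pictured a bridged arrangement of the four atoms in which silicon would take up the incoming fluorine before releasing C7. It reasoned that the strong silicon-fluorine bond and the new carbon-carbon pi bond would pay for losing the carbon-fluorine and silicon-carbon bonds. The forecaster expected some positive character on C4 as the carbon-fluorine bond lengthened. It reasoned that the cyanomethyl group would disfavor that charge and nudge the barrier upward. The hydrogens on silicon should leave it able to accept a bridging fluorine. The forecaster argued that the electrons of the silicon-carbon bond would feed the developing pi bond and keep the barrier under that of a heterolytic route. On the geometry, the forecaster expected a strong stretch of the carbon-fluorine bond and a more moderate stretch of the silicon-carbon bond. It reasoned that silicon could hold C7 loosely while already binding fluorine. The forecaster judged the transition state central because both old bonds would be partly broken and the new ones partly formed.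

Each of those claims needs its own test, and geometry is the plainest place to begin. How far does the bond to silicon stretch on the way to the saddle point? Along the path the calculation has Si2-C7 measuring 1.91 Å at the reactant end of the path, then Si2-C7 measuring 2.14 Å at the transition state. The forecast of 2.25 Å for Si2-C7 was 0.11 Å too long, which counts as a hit.

The bond from carbon to fluorine needs the same scrutiny. The optimised structures give C4-F9 measuring 1.39 Å at the reactant end of the path, then C4-F9 measuring 1.89 Å at the transition state. The forecast of 1.95 Å for C4-F9 was 0.06 Å too long, which counts as a hit.

What of the bond that forms? The computed geometries have Si2-F9 measuring 1.88 Å, and then Si2-F9 measuring 1.64 Å at the product end of the path.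

Distances give positions, and a sceptic also wants to know how much bonding is present at each stage. The bond orders are of Wiberg's kind, in the IAO basis and the charges are IAO charges, at B3LYP-D3(BJ)/def2-SVP. For the two breaking bonds the saddle point carries an Si2-C7 bond order of 0.51 at the transition state beside a C4-F9 bond order of 0.32. The forming bond and the carbon-carbon link come with an Si2-F9 bond order of 0.36 and a C7-C4 bond order of 1.36.

Where does the charge go? The path brings a charge of -0.32 e on F9 at the reactant end of the path, then a charge of -0.50 e on F9 at the transition state. For silicon the pair is a charge of 0.62 e on Si2 at the reactant end of the path, then a charge of 0.79 e on Si2 at the transition state.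

How far has each bond travelled from one end of the path to the other? Si2-C7 stands at 44% of its change in bond order, and C4-F9 stands at 63% of its change in bond order. At the transition state, C4-F9 is further along than Si2-C7. Si2-F9 stands at 51% of its change in bond order at the transition state. On average the three forming and breaking bonds stand at 53% of their change in bond order. As for the position of the saddle point on the path, the blind forecast that the transition state would be central holds: the transition state is central. Along the path the bonds change in one stage.

One question remains: how high is the pass? To answer it, the ground must be fixed. The level is ωB97M-V/def2-TZVP//B3LYP-D3(BJ)/def2-SVP in the gas phase and the energies are given in electronic energy, unless something else is named; a barrier is counted from the minimum at the reactant end of the path. The balance of the whole step comes to a reaction energy of -14.8 kcal/mol in electronic energy between the minima at the two ends of the path at ωB97M-V/def2-TZVP//B3LYP-D3(BJ)/def2-SVP in the gas phase.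

Does a surrounding medium alter the climb? Going from the gas phase to a conductor-like polarizable continuum model of acetonitrile at B3LYP-D3(BJ)/def2-SVP, in electronic energy, lowers the barrier, counted from the reactant at its lowest located minimum, by 1.9 kcal/mol. With a second model, going from the gas phase to the SMD (solvation model based on density) continuum model of acetonitrile at B3LYP-D3(BJ)/def2-SVP, in electronic energy, lowers the barrier, counted from the reactant at its lowest located minimum, by 2.3 kcal/mol.

Does the height depend on the method? The barrier in electronic energy above the minimum at the reactant end of the path in the gas phase, always with the saddle point and the minima on both sides as optimised at B3LYP-D3(BJ)/def2-SVP, comes to 37.0 kcal/mol at B3LYP-D3(BJ)/def2-SVP, 33.2 kcal/mol at B3LYP-D3(BJ)/def2-TZVP, 38.9 kcal/mol at PBE0-D3(BJ)/def2-SVP, 40.6 kcal/mol at ωB97X-D/def2-SVP and 34.6 kcal/mol at ωB97M-V/def2-TZVP. The blind forecast of 42.0 kcal/mol for the barrier in electronic energy above the minimum at the reactant end of the path at ωB97M-V/def2-TZVP//B3LYP-D3(BJ)/def2-SVP in the gas phase was 7.4 kcal/mol too high.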